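`C[C:5]#[N+:9][C-:1](Cl)[CH:6]=[CH2:8]`

A: C1 carries a chlorine atom and a vinyl group and has the negative formal charge. It is joined to N9, which has the positive formal charge. N9 is tied by a triple bond to C5, and C5 carries a methyl group. The whole step as drawn is `C[C:5]#[N+:9][C-:1](Cl)[CH:6]=[CH2:8]>>C[C:5]1=[N:9][C:1](Cl)=[CH:6][CH2:8]1`.

B: What has to change between those two drawings?

A: One bond forms, C5-C8, between the carbon bearing the methyl group and the methylene end of the vinyl group. The product holds a five-membered ring. In the drawing, C1-C6 rises to a double bond, C5-N9 drops to a double bond and C6-C8 drops to a single bond.

As drawn, from left to right, this step is a 1,5-electrocyclisation of a C-vinyl nitrile ylide.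

B: Then the open questions concern the saddle point. How close are the two ring-closing carbons there, and how much of the new bond exists?

A: Bond orders are Wiberg bond orders in the IAO basis and charges are IAO charges, at B3LYP-D3(BJ)/def2-SVP. The optimised transition state has a C5-C8 distance of 2.45 Å at the transition state, and the product has a C5-C8 distance of 1.52 Å at the product end of the path. The same saddle point carries C5-C8 with a bond order of 0.32 at the transition state. C5-C8 has covered 25% of the way to its product bond order. The transition state is early.

B: And the bonds of the chain between those two carbons? Have they moved with the new bond?

A: The transition state holds C1-C6 with a bond order of 1.31 at the transition state, C6-C8 with a bond order of 1.59 and C1-N9 with a bond order of 1.38.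

B: Does charge pass between the two carbons that are about to bond?

A: Compare each carbon at both points. The carbon bearing the methyl group has C5 with a charge of -0.01 e at the reactant end of the path and C5 with a charge of 0.06 e at the transition state. The methylene end has C8 with a charge of -0.30 e at the reactant end of the path and C8 with a charge of -0.31 e at the transition state.

B: Does anything stand between reactant and product, a shoulder or a pause on the way?

A: The path runs in one stage.

B: How high is the climb to that saddle point?

A: Barriers are counted from the reactant at its lowest located minimum; unless something else is named they are given in electronic energy, in the gas phase, at ωB97M-V/def2-TZVP//B3LYP-D3(BJ)/def2-SVP. The calculation puts the step at a barrier in electronic energy above the reactant at its lowest located minimum at ωB97M-V/def2-TZVP//B3LYP-D3(BJ)/def2-SVP in the gas phase that comes to 9.9 kcal/mol.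

B: And where does the ring closure end?

A: For the ring product, the computed figure is a reaction energy of -52.0 kcal/mol in electronic energy between the separate, relaxed molecules of the two sides at ωB97M-V/def2-TZVP//B3LYP-D3(BJ)/def2-SVP in the gas phase.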